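Look at what sits on the reacting atoms in `COC[C@@H]1C[N:1]([Si:3](C)(C)C)[C:8]1=[O:9]>>COC[C@@H]1C[N:1]=[C:8]1[O:9][Si:3](C)(C)C`: on N1 a trimethylsilyl group, bonded through Si3, and on C8, the ring neighbour of N1, a carbonyl oxygen, O9. The step drawn here, read from left to right, is a 1,3-shift of a silyl group from nitrogen to oxygen.

What is the reactant, then? It is `COC[C@@H]1C[N:1]([Si:3](C)(C)C)[C:8]1=[O:9]`, a lactam with a four-membered ring. Go round that ring yourself and you meet N1, C8, a carbon bearing one hydrogen and a methoxymethyl group, and a ring methylene that closes back onto N1. N1 has three neighbours: Si3, C8 and that methylene. It carries no hydrogen. C8 also has three neighbours: N1, O9 and the substituted ring carbon. Si3 carries three methyl groups beside its bond to N1, and O9 is joined to C8 alone, by a double bond.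

Where does the methoxymethyl group stand? On the ring carbon next to C8, the one stereocentre of the molecule. From there the chain runs through a methylene to an ether oxygen and a methyl group. That carbon appears with the same drawn configuration on both sides.

Which bonds change? One bond forms, Si3-O9, and one breaks, Si3-N1. Two others change their order: N1-C8 rises to a double bond, and C8-O9 drops to a single bond.

And what is new in the product, `COC[C@@H]1C[N:1]=[C:8]1[O:9][Si:3](C)(C)C`? The four-membered ring now holds a double bond, and O9 now bears the trimethylsilyl group.

Gas phase, electronic energies, barriers from the reactant at its lowest located minimum; the geometries come from B3LYP-D3(BJ)/def2-SVP. 37.5 kcal/mol at M06-2X/def2-TZVP, 36.0 kcal/mol at ωB97M-V/def2-TZVP: this step's barrier moves by -1.5 kcal/mol between the two. Over 77 steps of the class, computed alike, that change has a median of -1.3 kcal/mol; its middle eight tenths run from -1.7 kcal/mol to -0.8 kcal/mol: this step lies inside that span. In eight of ten or more of these steps the class's median, added to the barrier at M06-2X/def2-TZVP, gave the barrier at ωB97M-V/def2-TZVP to within 0.5 kcal/mol: on a next step of the class computed alike allow for that much. This step's own sum, 36.2 kcal/mol, misses its barrier at ωB97M-V/def2-TZVP by 0.2 kcal/mol: within the allowance.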